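Take the structures as drawn, and start with what sits on the atoms that react: `Fc1ccccc1[C:1]1=[C:10](Cl)[C:6](=[O:5])[C:2](=[O:3])[O:8]1>>[O+:3]#[C-:2].Fc1ccccc1[C:1](=[O:8])[C:10](Cl)=[C:6]=[O:5]`. The starting molecule, `[O:3]=[C:2]1[O:8][C:1](c2ccccc2F)=[C:10](Cl)[C:6]1=[O:5]`, is a five-membered ring of four carbons and one oxygen. What does C1 carry? A phenyl ring, bonded directly to it, with a fluorine on the ring carbon next to the point of attachment. And C10, its neighbour across the ring double bond? A chlorine, and nothing else outside the ring. C6 bears O5 as a carbonyl oxygen, and C2 bears O3 the same way, so the two carbonyl carbons stand side by side in the ring, joined by C2-C6. O8 closes the ring between C2 and C1. Neither C2 nor C6 carries any group beyond its carbonyl oxygen. On the right of the arrow you see two molecules: `[C-:2]#[O+:3]`, made of C2 and O3, and `O=C=C(Cl)C(=O)c1ccccc1F`, which holds every other heavy atom. The step drawn here, read from left to right, is a loss of carbon monoxide from a furan-2,3-dione to an alpha-oxoketene.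

Which bonds have to go? Compare the two sides atom by atom. On the left, C2 is bonded to three atoms: O3, O8 and C6. On the right, it is bonded to O3 alone. So two bonds break, O8-C2 and C2-C6, and they are the two that tie C2 into the ring. Does a bond form between atoms that were apart? None does: every bond on the right joins atoms already bonded on the left. The rest is change of order. C2-O3 goes from the double bond drawn to the triple bond of carbon monoxide, with the formal positive charge on O3 and the negative one on C2. O8 stays on C1, and O8-C1 rises to a double bond, so C1 becomes a ketone carbon that still carries the fluorophenyl ring. C10-C1 drops to a single bond. C6-C10 rises to a double bond. C6-O5 is drawn double on both sides. What is left of the ring? An open chain runs O8, C1, C10, C6, O5, with the chlorine on C10, between the ketone carbon C1 and the ketene carbon C6.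

A bond's progress is the share made of its change in Wiberg bond order from end to end of the path; the energies, electronic, in the gas phase, at B3LYP-D3(BJ)/def2-SVP, count from the minimum at the reactant end of the path. The barrier comes to 32.6 kcal/mol, the reaction energy to +23.7 kcal/mol. At the saddle point O8-C2 measures 2.15 Å (bond order 0.20) and C2-C6 measures 2.12 Å (bond order 0.32). On the mean the two breaking bonds have come 72% of their way at the saddle point; the 158 steps of its class computed alike show a median of 69%, eight of ten between 65% and 74%: this step lies inside that span. Cut in two at their median reaction energy, +18.8 kcal/mol, these steps part so: the less uphill half has its saddle points at a median of 67%, the other half at 72%: in this class the bonds have come less far at the saddle points of the less uphill steps; this step is of the more uphill half. Three classes, computed alike and ordered by their median reaction energies, each with that median and, behind it, the median of how far the bonds have come at its saddle points: a 1,3-dipolar cycloaddition of a sulfine (a thiocarbonyl oxide) to an alkyne, 405 steps: -57.5 kcal/mol, 30%; a 1,3-dipolar cycloaddition of a diazo compound to an alkene, 657 steps: -23.3 kcal/mol, 34%; this step's class, 158 steps: +18.8 kcal/mol, 69%. In 78 of every 100 steps of this step's class the bond that stands in O8-C2's place is further along at the saddle point than the one in C2-C6's, in 0 the other way round; in 22 the two are level or no call can be made; in this step O8-C2 is the further along. Within 5 points of the median of this step's class: there lie eight of ten or more of its steps, and so much a next step of the class has to allow for; less far the less uphill that next step is. At the more reliable ωB97M-V/def2-TZVP the median reaction energy for the 1,3-dipolar cycloaddition of a sulfine to an alkyne would be about -50 kcal/mol in place of -57.5 kcal/mol. At ωB97M-V/def2-TZVP the median reaction energy for the 1,3-dipolar cycloaddition of a diazo compound to an alkene would be about -31 kcal/mol in place of -23.3 kcal/mol.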